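Question: for the addition of `C[Si](C)(C)[CH:9]=[N+:5]=[N-:6]` to `C[C:1]1=[CH:4]C1`, which gives `C[C@@]12C[C@@H]1N=N[C@H]2[Si](C)(C)C`, how high is the barrier at each of the levels applied to the optimised structures?

At the saddle point the reacting atoms C9, N5, N6, C4 and C1 make up a ring of five atoms. The drawn structures tell what happens inside it. In the silyl diazo compound C9 carries the trimethylsilyl group and a hydrogen, N5 bears the positive formal charge and the terminal N6 the negative one. In the cyclopropene C1 carries the methyl group and C4 a hydrogen, and a methylene carbon joins the two. Two bonds form: C9-C1 is a new bond, and N6-C4 is a new bond. C9-N5 drops to a single bond, and C1-C4 drops to a single bond as well. In the product neither nitrogen bears a formal charge, and the three-membered carbon ring is still there, sharing the edge between its two labelled carbons with the new heterocycle. The labelled reaction is `C[Si](C)(C)[CH:9]=[N+:5]=[N-:6].C[C:1]1=[CH:4]C1>>C[Si](C)(C)[C@@H:9]1[N:5]=[N:6][C@H:4]2C[C@@:1]12C`.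

What remains open is a matter of energy. How high does the saddle point lie above the two partners? What does each other level give for that height? How much of it belongs to the dispersion term? A convention comes before any value: the level is B3LYP-D3(BJ)/def2-SVP in the gas phase and the energies are given in electronic energy, unless something else is named; a barrier is counted from the separated molecules.

The geometry's own level comes at the start, and the calculation finds a barrier of 10.7 kcal/mol in electronic energy above the separated molecules at B3LYP-D3(BJ)/def2-SVP in the gas phase. With the dispersion term left out, the result is a barrier of 20.2 kcal/mol in electronic energy above the separated molecules at B3LYP/def2-SVP//B3LYP-D3(BJ)/def2-SVP in the gas phase. The next level, again with a dispersion term, yields a barrier of 10.4 kcal/mol in electronic energy above the separated molecules at PBE0-D3(BJ)/def2-SVP//B3LYP-D3(BJ)/def2-SVP in the gas phase. Then come the two levels with the other basis set, where the computed values are a barrier of 16.4 kcal/mol in electronic energy above the separated molecules at M06-2X/def2-TZVP//B3LYP-D3(BJ)/def2-SVP in the gas phase and a barrier of 16.7 kcal/mol in electronic energy above the separated molecules at ωB97X-D/def2-TZVP//B3LYP-D3(BJ)/def2-SVP in the gas phase.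

Now the shifts against the geometry's own level, in the same order. As for the dispersion term, at B3LYP-D3(BJ)/def2-SVP, in electronic energy, the D3(BJ) dispersion term lowers the barrier, counted from the separated molecules, by 9.6 kcal/mol. In electronic energy in the gas phase, the change from B3LYP-D3(BJ)/def2-SVP to PBE0-D3(BJ)/def2-SVP//B3LYP-D3(BJ)/def2-SVP moves the barrier, counted from the separated molecules, by 0.3 kcal/mol, which counts as about the same. In electronic energy in the gas phase, the change from B3LYP-D3(BJ)/def2-SVP to M06-2X/def2-TZVP//B3LYP-D3(BJ)/def2-SVP raises the barrier, counted from the separated molecules, by 5.7 kcal/mol. In electronic energy in the gas phase, the change from B3LYP-D3(BJ)/def2-SVP to ωB97X-D/def2-TZVP//B3LYP-D3(BJ)/def2-SVP raises the barrier, counted from the separated molecules, by 6.1 kcal/mol.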